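`O[O:5][CH2:1][C@@H:3](O)[CH2:8]O`

I start with what is drawn. C1 is a methylene end, and it carries the hydroperoxy group through O5. C3 stands next to it and carries a hydroxy group. C8 hangs on C3 and carries a hydroxy group of its own. The reaction as drawn is `O[O:5][CH2:1][C@@H:3](O)[CH2:8]O>>O[O:5][C@@H:3](O)[CH2:1][CH2:8]O`. I take the changes one by one. C1-O5 breaks. C3-C8 breaks. C1-C8 forms. C3-O5 forms. That makes two bonds that break and two that form. The hydroperoxy group moves whole from C1 to C3, and C8 moves from C3 to C1, so O5 and C8 trade places. The bond between the two carbons C1 and C3 is kept. In the product, C3 carries both the hydroxy and the hydroperoxy group, and C1 sits between C3 and C8. The reacting atoms form a ring of four atoms at the transition state.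

From the structures, one would expect a costly exchange, with four bonds to reorganise. The forecaster reasoned that an alkyl carbon would be a reluctant migrating group. The forecaster reasoned that the lone pairs of the peroxide oxygen would let it bridge two carbons more readily than a carbon could. The forecaster expected the oxygen migration to lead. It reasoned that C1-O5 would lengthen and O5 would swing toward C3, and that only then would C8 slide from C3 to C1. The forecaster concluded that the path would run in two stages through one saddle. The forecaster expected the overall energy change to be roughly neutral, so the transition state should sit near the middle of the path.

Now I follow the path. Unless something else is named, an energy here is an electronic energy at B3LYP-D3(BJ)/def2-SVP in the gas phase, and a barrier is counted from the minimum at the reactant end of the path. The bond orders are of Wiberg's kind, in the IAO basis.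

I watch C1-O5 in the calculation: at 25% of the stretch of the path in which the bonds change the electronic energy at B3LYP-D3(BJ)/def2-SVP in the gas phase is 71.5 kcal/mol above the minimum at the reactant end of the path, with C1-C8 at 2.33 Å (bond order 0.09), C3-O5 at 2.37 Å (0.04), C3-C8 at 2.11 Å (0.62), C1-O5 at 1.83 Å (0.67).

Where does the transition state lie? The transition state comes at 45% of the stretch of the path in which the bonds change. The blind forecast that the transition state would be central holds: the four forming and breaking bonds have made 50% of their change in bond order at the transition state, on average: by that measure (under 40% early, over 60% late) it is central; where it lies on the way, in per cent of the stretch, is another measure. C1-O5 is further along than C1-C8 at the transition state.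

In which order do the bonds change? The blind forecast that C1-O5 would change before C1-C8 along the path holds: along the path C1-O5 changes before C1-C8. C1-O5 reaches half of its change at 35% of the stretch of the path in which the bonds change, and C1-C8 reaches half of its change at 51% of that stretch.

Do they change in one stage or in two? The blind forecast that the path would run in two stages does not hold: along the path the bonds change in one stage.

How high is the climb? The calculation gives a 99.2 kcal/mol barrier in electronic energy above the minimum at the reactant end of the path at ωB97M-V/def2-TZVP//B3LYP-D3(BJ)/def2-SVP in the gas phase. Next to it stands a 93.6 kcal/mol barrier in electronic energy above the minimum at the reactant end of the path at B3LYP-D3(BJ)/def2-SVP in the gas phase. The blind forecast of 52.0 kcal/mol for the barrier in electronic energy above the minimum at the reactant end of the path at B3LYP-D3(BJ)/def2-SVP in the gas phase came out 41.6 kcal/mol too low.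

I turn to C3-O5 and C1-C8: at 98% of the stretch of the path in which the bonds change the electronic energy at B3LYP-D3(BJ)/def2-SVP in the gas phase is 14.4 kcal/mol above the minimum at the reactant end of the path, with C1-C8 at 1.54 Å (bond order 0.98), C3-O5 at 1.72 Å (0.75), C3-C8 at 2.54 Å (0.01), C1-O5 at 2.43 Å (0.01). The guess that the oxygen migration would lead does not hold for the forming bonds: here C3-O5 lags behind C1-C8.

At 98% of that stretch the path is not yet at its end: the energy there lies 25.7 kcal/mol above the minimum at the product end of the path. The step has a reaction energy in electronic energy between the minima at the two ends of the path at B3LYP-D3(BJ)/def2-SVP in the gas phase that comes to -11.3 kcal/mol. At this level the step is more downhill than the roughly neutral change that the forecaster expected.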